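`O=C[C:7]1=[CH:1][C@@H:5](c2ccccc2)[S:4](=O)(=O)[CH2:2]1`

Can you walk me through this step, atom by atom, and tell me what margin to keep on a further step of its kind?

Gladly, and we begin with the groups at the reacting atoms: the phenyl group stands on C5, the formyl group stands on C7, and S4 carries two doubly bonded oxygen atoms, all as this drawing has them: `O=C[C:7]1=[CH:1][C@@H:5](c2ccccc2)[S:4](=O)(=O)[CH2:2]1>>O=C[C:7](/[CH:1]=[CH:5]/c1ccccc1)=[CH2:2].O=[S:4]=O`.

As drawn, from left to right, this step is a cheletropic loss of sulfur dioxide from a 3-sulfolene to a diene.

Take the molecule on the left. Its five-membered ring runs through C7, C1, C5, S4 and C2. The ring's one carbon-carbon double bond joins C7 and C1. C1 carries one hydrogen, and C7 has no hydrogen, only its formyl group. C5 carries one hydrogen beside the phenyl group and is a stereocentre as drawn. C2 is a methylene carbon, bound to S4 on one side and to C7 on the other.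

Now look to the right, where there are two molecules. One is an open chain that runs C2, C7, C1, C5. C2 is now a terminal methylene end, and the formyl group stands on C7. The phenyl group stands on C5, and across the double bond between C1 and C5 it lies trans to C7, as drawn. The other molecule is sulfur dioxide, in which S4 is bound to its two oxygen atoms alone.

Compare the two sides bond by bond. C5-S4 breaks, and C2-S4 breaks. C5-C1 rises to a double bond. C7-C2 rises to a double bond. C1-C7 drops to a single bond. No pair of atoms that stood apart on the left is joined on the right.

Electronic energies in the gas phase are used throughout; one set of geometries, optimised at B3LYP-D3(BJ)/def2-SVP, serves both levels; each reaction energy is taken between the separate, relaxed molecules of the two sides.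

The reaction energy of this step is 14.0 kcal/mol at M06-2X/def2-TZVP, 15.5 kcal/mol at ωB97M-V/def2-TZVP; that is a shift of +1.5 kcal/mol.

In this class, with 493 steps counted, the shift has a median of +0.8 kcal/mol, eight of ten from +0.4 kcal/mol to +1.5 kcal/mol; among those counted, this step lies at the upper end of that span.

With a further step of this class in hand, add 0.8 kcal/mol to its reaction energy at M06-2X/def2-TZVP to estimate the one at ωB97M-V/def2-TZVP, give or take 0.7 kcal/mol (how far that span reaches from its median); the margin tells how well the one level can stand in for the other in this class, not how accurate either is.

This step by the rule: 14.0 kcal/mol plus 0.8 kcal/mol comes to 14.8 kcal/mol; the calculation at ωB97M-V/def2-TZVP has 15.5 kcal/mol, 0.7 kcal/mol away, inside the margin.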